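What are the barrier and the transition state of the step `C[C:8]1(C)[CH:1]=[C:2](c2ccc([N+](=O)[O-])cc2)[CH:4]=[CH:9][S:7]1>>C[C:8](C)=[CH:1]/[C:2](c1ccc([N+](=O)[O-])cc1)=[CH:4]\[CH:9]=[S:7]`?

The forecaster reasoned from the cost of the exchange: a stable carbon-sulfur single bond inside a conjugated ring would have to give way to a carbon-sulfur double bond with a weak pi bond.

As drawn, from left to right, this step is a six-electron ring opening of a 2H-thiopyran, in which the bond from sulfur to the saturated ring carbon breaks, to an open-chain thiocarbonyl compound with a cis middle double bond.

Read off the drawing, the reactant has a six-membered ring that holds one sulfur atom. S7 is bonded to C8 and C9, C8 is joined to C1, and C2 is joined to C4. C8 carries two methyl groups, and C2 carries a para-nitrophenyl group. In the ring C1 and C2 are joined by a double bond, as are C4 and C9. On going to the open chain S7-C8 breaks, S7-C9 rises to a double bond, C8-C1 rises to a double bond and C2-C4 rises to a double bond, while C1-C2 drops to a single bond and C4-C9 drops to a single bond. The product ends in the carbon-sulfur double bond on one side and in C8 with its two methyl groups on the other.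

From this exchange the forecaster expected the opening to cost energy. The forecaster expected the two methyl groups on C8 to stabilise the product. It reasoned that the weak pi bond would leave only a weak driving force. The forecaster concluded that the transition state should lie toward the product. S7 and C8 should then stand at a long separation, and the forecaster pictured sulfur as only weakly bonded to C8 there. The forecaster judged that the path would keep bonding throughout. The para-nitrophenyl group on C2 was thought to do little to the barrier directly, since it sits away from the bond that breaks. From all this the forecaster guessed a value for the barrier and a value for the S7-C8 length at the transition state, and it concluded that the transition state would be late.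

Now to the calculation. The saddle point carries a single imaginary frequency of 248i cm-1, and along the path the bonds change in one stage. The next thing to fix is the bond that breaks. The calculation has S7-C8 measuring 1.86 Å at the reactant end of the path and S7-C8 measuring 2.64 Å at the transition state. The forecast of 2.45 Å for S7-C8 came out 0.19 Å too short.

For the atoms and bonds that change, by bond order is meant the Wiberg bond order in the IAO basis, by charge the IAO charge, at B3LYP-D3(BJ)/def2-SVP. Sulfur carries 0.17 e on S7 at the reactant end of the path and then -0.06 e on S7 at the transition state. Its partner carbon carries -0.01 e on C8 at the reactant end of the path and then 0.13 e on C8 at the transition state.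

The bond orders come next. Among the three bonds drawn double in the chain, the saddle point has an S7-C9 bond order of 1.55, a C8-C1 bond order of 1.47 and a C2-C4 bond order of 1.38. The two ring double bonds of the drawing come to a C1-C2 bond order of 1.30 and a C4-C9 bond order of 1.38. For the bond that breaks, the calculation finds an S7-C8 bond order of 0.27, and S7-C8 has covered 74% of the way to its product bond order. The blind forecast that the transition state would be late holds: the transition state is late.

The energies remain. Energies are given in free energy (low modes after Grimme, 1 M) at ωB97M-V/def2-TZVP//B3LYP-D3(BJ)/def2-SVP in the gas phase, unless something else is named, and a barrier is counted from the minimum at the reactant end of the path. The calculation gives a reaction energy of 21.3 kcal/mol in free energy (low modes after Grimme, 1 M) between the minima at the two ends of the path at ωB97M-V/def2-TZVP//B3LYP-D3(BJ)/def2-SVP in the gas phase. Last of all stands a barrier in free energy (low modes after Grimme, 1 M) above the minimum at the reactant end of the path at ωB97M-V/def2-TZVP//B3LYP-D3(BJ)/def2-SVP in the gas phase that comes to 28.7 kcal/mol. The blind forecast of 30.0 kcal/mol for the barrier in free energy (low modes after Grimme, 1 M) above the minimum at the reactant end of the path at ωB97M-V/def2-TZVP//B3LYP-D3(BJ)/def2-SVP in the gas phase came out 1.3 kcal/mol too high, which counts as a hit.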